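Begin with me at the reactant end of the path, before any bond has started to change. The step as drawn is `c1cc(/[C:5](=[CH:2]\COC[CH:6]=[CH2:1])[CH:9]=[CH2:3])ccn1>>c1cc([C:5]2=[CH:9][CH2:3][CH2:1][C@H:6]3COC[C@@H:2]32)ccn1`. The step drawn here, read from left to right, is an intramolecular Diels-Alder reaction.

What are you looking at on the left? The reactant, `[CH2:1]=[CH:6]COC/[CH:2]=[C:5](/[CH:9]=[CH2:3])c1ccncc1`, is an open chain that bears a pyridine ring. Outside that ring it holds three carbon-carbon double bonds: C2-C5, C9-C3 and C6-C1. Which of them make up the diene? C2-C5 and C9-C3 do. The single bond C5-C9 joins them, so C2, C5, C9 and C3 form a conjugated chain of four carbons.

What sits on those four atoms? C3 is a bare methylene end, with two hydrogens. C9 carries one hydrogen. C5 carries no hydrogen: it bears the pyridine ring, attached through the ring carbon opposite the nitrogen. C2 carries one hydrogen and the tether, which runs through a methylene group, an ether oxygen and a second methylene group. That tether ends on C6, which carries one hydrogen, and C1 is again a methylene end. So the alkene C6-C1 is linked to the diene through three atoms, and the tether is its only substituent.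

Now, which bonds have to change? Two bonds form. C2-C6 closes between the two carbons that bear the tether, and C3-C1 joins the two methylene ends. Then C2-C5 drops to a single bond, C9-C3 drops to a single bond, C6-C1 drops to a single bond, and C5-C9 rises to a double bond.

What do you have on the right? The product is `[CH:9]1=[C:5](c2ccncc2)[C@H:2]2COC[C@@H:6]2[CH2:1][CH2:3]1`. C5, C9, C3, C1, C6 and C2 now form a ring of six carbons, with C5-C9 as its one double bond. The tether closes a second ring of five atoms, four carbons and the oxygen, and the two rings share C2-C6. C3 and C1 are methylene groups of the six-membered ring. C2 and C6 each keep one hydrogen and are drawn as stereocentres. The pyridine ring stays on C5, next to C2.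

How far have the two new bonds come at the saddle point of this step?

Counted from the minimum at the reactant end of the path, the energies are electronic, at B3LYP-D3(BJ)/def2-SVP in the gas phase; how far a bond has come is measured by the share made of its change in Wiberg bond order from end to end of the path. 19.0 kcal/mol is the barrier, -38.1 kcal/mol the reaction energy. The saddle point in numbers: C2-C6 2.19 Å (bond order 0.34) and C3-C1 2.32 Å (bond order 0.34). On the mean the two forming bonds have come 34% of their way at the saddle point; the 166 steps of its class computed alike show a median of 35%, eight of ten between 33% and 38%: this step lies at the lower edge of that span, within a point of its end. Cut in two at their median reaction energy, -36.3 kcal/mol, these steps part so: the more downhill half has its saddle points at a median of 34%, the other half at 37%: in this class the bonds have come less far at the saddle points of the more downhill steps; this step is of the more downhill half. The 87 classes computed alike, cut in three by their median reaction energies: in the most downhill third (-107.9 kcal/mol to -31.5 kcal/mol) the classes' saddle points lie at a median of 27%, in the middle third at 39%, in the third at the uphill end (-9.5 kcal/mol to +39.7 kcal/mol) at 51%; this step's class, at -36.3 kcal/mol, is of the first third; for related steps textbooks know this direction, the more downhill the earlier the saddle point, as the Hammond postulate. In this step's class the bonds have come within 3 points of the class's median in eight of ten or more of the steps: so much to allow for on a next step of the class; less far the more downhill that next step is.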